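`C=[C:1](C/[C:4](C)=[CH:2]\C)[CH:8]=O`

The bonds to be made, C1-C4 and C8-C2, and the bond to be broken, C1-C8, are those of the reaction `C=[C:1](C/[C:4](C)=[CH:2]\C)[CH:8]=O>>C=[C:1]1C[C:4]1(C)[CH:2](C)[CH:8]=O`. The steps of its class are taken from two public data sets and computed anew: those in which the same pattern of bonds between the same elements forms, breaks and changes in order. The reactant is an open-chain aldehyde with two carbon-carbon double bonds. C1 bears a terminal methylene group through one of these double bonds, the formyl carbon C8 through a single bond, and a methylene linker that leads to C4. C4 bears that linker and a methyl group, and the other double bond joins it to C2. C2 bears one hydrogen and a methyl group, and C8 bears one hydrogen and the carbonyl oxygen. Along the chain, C1 and C4 lie two bonds apart, joined through the linker carbon, while C8 and C2 lie four bonds apart. Two pairs of reacting atoms are bonded in the reactant: C1 to C8 by a single bond, C4 to C2 by a double bond. The new bonds join these pairs crosswise: C1-C4 forms and C8-C2 forms, while C1-C8 breaks and C4-C2 drops to a single bond. In the transition state of this step the reacting atoms form a ring of four atoms, C1, C4, C2 and C8. Every hydrogen stays on its carbon as drawn, and the carbonyl oxygen stays on C8 with its double bond. The product carries a three-membered carbocycle of C1, C4 and the linker carbon, with the terminal methylene group as an exocyclic double bond on C1. C4 now bears a methyl group and C2 beside its two ring bonds, and C2 bears the formyl group, its methyl group and one hydrogen. Electronic energies in the gas phase, barriers from the minimum at the reactant end of the path; both levels on geometries from B3LYP-D3(BJ)/def2-SVP. This step's barrier is 75.3 kcal/mol at M06-2X/def2-TZVP and 75.6 kcal/mol at ωB97M-V/def2-TZVP: it moves by +0.3 kcal/mol. Its class, 256 steps computed alike, has a median of +0.8 kcal/mol for that change, with eight of ten from -0.4 kcal/mol to +2.1 kcal/mol: this step lies inside that span. The barrier at M06-2X/def2-TZVP with the class's median added came within 1.3 kcal/mol of the barrier at ωB97M-V/def2-TZVP in eight of ten or more of these steps: allow for as much on a next step of the class. For this step too the sum came within the allowance: 76.1 kcal/mol, 0.5 kcal/mol from its barrier at ωB97M-V/def2-TZVP; with nothing added the two barriers lie 0.3 kcal/mol apart; this step is itself among the 256 steps counted.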